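Student: What does this step do to its atoms, and how far does its barrier depend on the kind of calculation?

Tutor: Begin with the groups that sit on the reacting atoms in the step as drawn: `CCC(=O)C[C@@:7]1([O:1]C)[N:5]=[N:2]1>>CCC(=O)C[C:7][O:1]C.[N:5]#[N:2]`. As drawn, from left to right, this step is a loss of dinitrogen from a diazirine to a carbene. The reactant, `CCC(=O)C[C:7]1([O:1]C)[N:5]=[N:2]1`, has its change centred on one carbon, C7, and on the two nitrogens N5 and N2. C7, N5 and N2 make up a three-membered ring, and that ring holds a double bond between the two nitrogens. Each nitrogen is bonded to C7 and to the other nitrogen, and to nothing else. C7 is the one carbon of the ring and has no hydrogen on it. Its two remaining bonds point the way out of the ring to its substituents. One goes to O1, the oxygen of a methoxy group. The other goes to a methylene carbon, and that methylene joins C7 to a ketone carbonyl, whose other side bears an ethyl group. The carbonyl thus stands one atom away from C7, in the side chain.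

Now read the bond changes. C7-N5 breaks and C7-N2 breaks, so two bonds are lost at C7 and the ring is gone. The atoms N5 and N2 leave as one molecule, `N#N`, in which they share a triple bond. What stays behind is `CCC(=O)C[C:7][O:1]C`: C7 now bears two bonds, to O1 and to the methylene carbon, and it is the carbene centre.

Geometries from B3LYP-D3(BJ)/def2-SVP; on them electronic energies in the gas phase, barriers from the reactant at its lowest located minimum. Between B3LYP-D3(BJ)/def2-SVP and B3LYP-D3(BJ)/def2-TZVP this step's barrier moves by -3.8 kcal/mol: from 27.1 kcal/mol to 23.3 kcal/mol. Over 56 steps of the class, computed alike, that change has a median of -4.4 kcal/mol; its middle eight tenths run from -5.3 kcal/mol to -3.3 kcal/mol: this step lies inside that span. The barrier at B3LYP-D3(BJ)/def2-SVP with the class's median added came within 1.1 kcal/mol of the barrier at B3LYP-D3(BJ)/def2-TZVP in eight of ten or more of these steps: allow for as much on a next step of the class. For this step too the sum came within the allowance: 22.7 kcal/mol, 0.6 kcal/mol from its barrier at B3LYP-D3(BJ)/def2-TZVP; taken as it is, the barrier at B3LYP-D3(BJ)/def2-SVP misses that at B3LYP-D3(BJ)/def2-TZVP by 3.8 kcal/mol; this step is one of the 56 steps counted.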